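`C[N+:10](=[CH2:3])[CH-:7]/[CH:9]=[C:6](/F)[CH3:1]`

C1 is a methyl carbon on C6, which also bears fluorine, and C3 is a methylene end on N10, which also bears a methyl group: `C[N+:10](=[CH2:3])[CH-:7]/[CH:9]=[C:6](/F)[CH3:1]>>C[N:10]([CH3:3])/[CH:7]=[CH:9]\[C:6](F)=[CH2:1]`.

As drawn, from left to right, this step is a [1,6] shift of hydrogen from a methyl group, cis to the dipole on the far carbon of the vinyl group, to the methylene end of a vinyl azomethine ylide, giving an N-methyl-1-aminodiene.

What stands on the left? It is the ylide: N10 carries a formal positive charge and a double bond to C3, and C7, joined to N10 by a single bond, carries a formal negative charge and one hydrogen. C7 is also bonded to C9, and a double bond links C9 to C6.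

What stands on the right? It is an uncharged molecule: N10 bears two methyl groups and C7, and fluorine sits on C6 of the diene chain C7, C9, C6, C1.

Which bonds differ between the two sides? H1-C3 is a new bond on the product side, and H1-C1 is gone: H1 passes from C1 to C3. N10-C3 drops to a single bond, as does C6-C9. C1-C6 rises to a double bond, as does C9-C7.

Both levels are run on one set of geometries, from B3LYP-D3(BJ)/def2-SVP; the comparison is of electronic energies in the gas phase; reaction energies are differences between the reactant and the product, each at its lowest located minimum.

From B3LYP-D3(BJ)/def2-SVP to ωB97M-V/def2-TZVP this step's reaction energy goes from -21.9 kcal/mol to -24.6 kcal/mol: the reaction energy shifts by -2.7 kcal/mol.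

Over 127 counted steps of this class, the median shift is -4.5 kcal/mol and eight of ten fall between -5.7 kcal/mol and -3.3 kcal/mol; among those counted, this step lies over that span.

For a further step in this class, the class's rule gives that step's reaction energy at ωB97M-V/def2-TZVP as the one at B3LYP-D3(BJ)/def2-SVP less 4.5 kcal/mol, allowing 1.2 kcal/mol, that span's farthest reach from its median; it is the shift's spread that the margin measures: how near either level comes to the true value is another matter.

Applied to this step, the rule turns -21.9 kcal/mol into -26.4 kcal/mol (less 4.5 kcal/mol); at ωB97M-V/def2-TZVP the calculation gives -24.6 kcal/mol; the two values lie 1.8 kcal/mol apart, outside the margin; taken over unchanged, the value at B3LYP-D3(BJ)/def2-SVP would lie 2.7 kcal/mol from the one at ωB97M-V/def2-TZVP.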